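In `C[C:2]#[N+:1][O-:3].CO/[CH:5]=[CH:4]/[N+](=O)[O-]>>CO[C@H:5]1[C:2](C)=[N:1][O:3][C@@H:4]1[N+](=O)[O-]`, a methyl group sits on C2, a methoxy group on C5 and a nitro group on C4. As drawn, from left to right, this step is a 1,3-dipolar cycloaddition of a nitrile oxide to an alkene.

The nitrile oxide `C[C:2]#[N+:1][O-:3]` presents three reacting atoms in a chain: C2 is triply bonded to N1, N1 bears a formal positive charge, and O3, singly bonded to N1, bears a formal negative charge. The methyl group is the one substituent of this molecule, and it stands on C2. The alkene `CO/[CH:5]=[CH:4]/[N+](=O)[O-]` has its double bond between C5 and C4, and each of these carbons carries one hydrogen and one substituent. The oxygen of the methoxy group is attached directly to C5, and the nitrogen of the nitro group directly to C4. The two groups are drawn trans across the double bond.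

Two bonds form between the molecules. C2-C5 joins the carbon of the nitrile oxide to the carbon bearing the methoxy group, and O3-C4 joins the oxygen of the nitrile oxide to the carbon bearing the nitro group. C2-N1 drops to a double bond, and C5-C4 drops to a single bond. No bond is drawn as broken. N1 and O3 remain bonded to each other, and the product draws neither with a formal charge. At the saddle point the reacting atoms form a ring of five atoms. New in the product is the ring through C2, N1, O3, C4 and C5, in which C5 and C4 are drawn as stereocentres bearing the methoxy and nitro groups.

The geometries come from B3LYP-D3(BJ)/def2-SVP; the barriers, electronic energies in the gas phase, count from the separated molecules. The barrier of this step: 20.9 kcal/mol at M06-2X/def2-TZVP; 17.7 kcal/mol at ωB97M-V/def2-TZVP; the move, -3.2 kcal/mol. For that change the class's median is -3.1 kcal/mol over 1,453 steps computed alike; eight of ten lie between -3.7 kcal/mol and -2.2 kcal/mol; this step lies inside that span. In eight of ten or more of these steps the class's median, added to the barrier at M06-2X/def2-TZVP, gave the barrier at ωB97M-V/def2-TZVP to within 0.9 kcal/mol: on a next step of the class computed alike allow for that much. For this step the sum is 17.8 kcal/mol and the barrier at ωB97M-V/def2-TZVP 17.7 kcal/mol: 0.1 kcal/mol apart, within the allowance.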